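`CC=[C:6]=[N:3][CH:2]=[C:5](C)C`

The bonds to make and to change are C5-C6, C5-C2, C2-N3 and N3-C6 in `CC=[C:6]=[N:3][CH:2]=[C:5](C)C>>C/C=[C:6]1/[N:3]=[CH:2][C:5]1(C)C`. In this step a carbon-carbon bond forms, a carbon-nitrogen single bond becomes a double bond, a carbon-carbon double bond becomes a single bond and a carbon-nitrogen double bond becomes a single bond; the steps of its class, steps that start from one molecule, taken from a public data set and computed anew, all share this pattern of bonds between the same elements. Of a structure only the changing bonds, and which of them have an atom in common, decide on membership; 10 non-hydrogen atoms is the largest member's size. The reactant is an open-chain ketenimine. C6 has double bonds to N3 and to an ethylidene carbon that bears a methyl group and a hydrogen. N3 has a single bond to C2, which bears one hydrogen and has a double bond to C5. C5 bears two methyl groups. Along the chain the order runs C6, N3, C2, C5, and the two ends of that stretch share no bond in the reactant. The new bond C5-C6 forms between those ends. C5-C2 drops to a single bond, C2-N3 rises to a double bond, and N3-C6 drops to a single bond. The product is a four-membered ring of three carbons and one nitrogen. In it C5 is a quaternary carbon with two methyl groups, C2 is an imine carbon bearing one hydrogen, N3 bears no substituent, and C6 bears the ethylidene group through an exocyclic double bond. Gas phase, electronic energies, barriers from the minimum at the reactant end of the path; the geometries come from B3LYP-D3(BJ)/def2-SVP. At B3LYP-D3(BJ)/def2-SVP this step's barrier is 42.5 kcal/mol, at ωB97M-V/def2-TZVP 40.8 kcal/mol: a move by -1.7 kcal/mol. That move has a median of -0.8 kcal/mol in its class (289 steps computed alike) and runs from -3.4 kcal/mol to +0.7 kcal/mol in eight of ten: this step lies inside that span. The class's median move, -0.8 kcal/mol, is smaller than the allowance, so it is the allowance that counts; for a next step computed alike expect the barrier at ωB97M-V/def2-TZVP within 2.6 kcal/mol of its barrier at B3LYP-D3(BJ)/def2-SVP plus the class's median: in the class itself that held for eight of ten or more of the steps. If nothing is added, this step's barrier at B3LYP-D3(BJ)/def2-SVP is 1.7 kcal/mol off the one at ωB97M-V/def2-TZVP; the class's median added gives a sum of 41.7 kcal/mol, 0.9 kcal/mol away: within the allowance. This step is one of the 289 steps counted.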